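When people quote "the barrier" of this step, which number do they mean, given that I keep seeing several for one saddle point?

Start with the step as drawn: `C/[CH:2]=[N+:6]1/CCC(=O)[N-:8]1.N#CC[N:5]=[CH2:7]>>C[C@H:2]1[N:6]2CCC(=O)[N:8]2[CH2:7][N:5]1CC#N`. In the left-hand molecule, C2 carries a methyl group and a double bond to N6. N6 bears the formal positive charge and is bonded to N8, which bears the formal negative charge and sits next to the ring's carbonyl group. In the partner imine, N5 carries the cyanomethyl group and C7 is a bare methylene end.

Two bonds form, C2-N5 and N8-C7. C2-N6 drops to a single bond, and N5-C7 drops to a single bond.

The step drawn here, read from left to right, is a 1,3-dipolar cycloaddition of an azomethine imine to an imine.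

The saddle point in question is the exo one. So how high does it stand, in which kind of energy, and counted from where?

We need a convention: here the level is ωB97M-V/def2-TZVP//B3LYP-D3(BJ)/def2-SVP in the gas phase, energies are told in electronic energy and a barrier is measured from the separated molecules, save where something else is named. Bare electronic energy is the natural opening, and the calculation finds a barrier that comes to 11.4 kcal/mol above the separated molecules, in electronic energy at ωB97M-V/def2-TZVP//B3LYP-D3(BJ)/def2-SVP in the gas phase. Zero-point energy comes next, with a barrier that comes to 13.6 kcal/mol above the separated molecules, in electronic energy with zero-point energy at ωB97M-V/def2-TZVP//B3LYP-D3(BJ)/def2-SVP in the gas phase. The next kind brings a barrier that comes to 12.6 kcal/mol above the separated molecules, in enthalpy at ωB97M-V/def2-TZVP//B3LYP-D3(BJ)/def2-SVP in the gas phase.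

The quantity of activation that enters a rate expression is the gap between the saddle point and the starting state with every thermal term of both counted at the chosen temperature. The plain harmonic treatment yields a barrier that comes to 27.4 kcal/mol above the separated molecules, in free energy (harmonic, 1 atm) at ωB97M-V/def2-TZVP//B3LYP-D3(BJ)/def2-SVP in the gas phase.

What if the low modes get a treatment of their own? Here we have a barrier that comes to 27.7 kcal/mol above the separated molecules, in free energy (low modes after Grimme, 1 atm) at ωB97M-V/def2-TZVP//B3LYP-D3(BJ)/def2-SVP in the gas phase.

And the standard state? The harmonic treatment now yields a barrier that comes to 25.5 kcal/mol above the separated molecules, in free energy (harmonic, 1 M) at ωB97M-V/def2-TZVP//B3LYP-D3(BJ)/def2-SVP in the gas phase. With the low modes treated, we arrive at a barrier that comes to 25.8 kcal/mol above the separated molecules, in free energy (low modes after Grimme, 1 M) at ωB97M-V/def2-TZVP//B3LYP-D3(BJ)/def2-SVP in the gas phase.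

All of these count from the two molecules at infinite distance. The path also starts from a minimum of its own, the complex that the two molecules form. From that zero, the electronic count gives a barrier that comes to 22.3 kcal/mol above the complex of the two partners, in electronic energy at ωB97M-V/def2-TZVP//B3LYP-D3(BJ)/def2-SVP in the gas phase. The same zero carries a barrier that comes to 25.7 kcal/mol above the complex of the two partners, in free energy (low modes after Grimme, 1 M) at ωB97M-V/def2-TZVP//B3LYP-D3(BJ)/def2-SVP in the gas phase.

How far apart do the two zeros lie? Counted from the complex of the two partners the barrier in electronic energy at B3LYP-D3(BJ)/def2-SVP in the gas phase is 12.6 kcal/mol higher than counted from the separated molecules. The depth of the complex is no sharp number here: in a double-zeta basis close partners borrow each other's basis functions, and that lowers both the complex and the transition state by a few kcal/mol against the separated molecules.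

Now to where the step leads. The step shows a -18.8 kcal/mol reaction energy between the minima at the two ends of the path, in electronic energy at B3LYP-D3(BJ)/def2-SVP in the gas phase. It has a -22.6 kcal/mol reaction energy between the minima at the two ends of the path, in electronic energy at ωB97M-V/def2-TZVP//B3LYP-D3(BJ)/def2-SVP in the gas phase.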